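Reactant end of the path: every bond still as drawn on the left. The step as a whole: `C[S:1]C.Fc1ccc([C:7](=[O:2])[O:9][OH:3])cc1>>C[S:1](C)=[O:3].Fc1ccc([C:7]([OH:2])=[O:9])cc1`. The step drawn here, read from left to right, is an oxidation of a sulfide or thiophene at sulfur by a peracid.

Left side. Dimethyl sulfide: S1 is bonded to two methyl carbons and to nothing else, a neutral sulfur with a methyl group on each side and no oxygen on it yet. The partner is para-fluoroperbenzoic acid. Its benzene ring has six carbons, one bearing the fluorine and the one opposite bearing the peracid group. In that group, C7 sits on the ring and carries O2 by a double bond and O9 by a single bond; O9 is bonded to O3, and O3 carries H3. The reacting atoms are S1 on one molecule and O2, C7, O9, O3 and H3 on the other. The aryl group on C7 is the one substituent there, and the fluorine is bonded to no reacting atom.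

Right side. Dimethyl sulfoxide: S1 keeps both methyl groups and now carries O3, drawn with a double bond. Para-fluorobenzoic acid: C7 still sits on the ring, with O9 as its doubly bonded oxygen and O2 as the hydroxyl oxygen, carrying H3. The two oxygens on C7 have traded roles.

Bookkeeping between the two sides. Two bonds form: S1-O3 and H3-O2. Two bonds break: O3-H3 and O3-O9. Two others change order: C7-O2 drops to a single bond, and O9-C7 rises to a double bond.

Now atom by atom. O3 starts bonded to O9 and H3 and ends bonded to S1 alone. H3 starts on O3 and ends on O2. O9 starts bonded to O3 and C7 and ends bonded to C7 alone. O2 starts bonded to C7 alone and ends bonded to C7 and the former H3. The methyl groups, the ring and the fluorine keep their bonds throughout. That makes six bonds on the list, all in the same step, with two molecules going in and two coming out.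

A bond's progress is the share made of its change in Wiberg bond order from end to end of the path; the energies, electronic, in the gas phase, at B3LYP-D3(BJ)/def2-SVP, count from the complex of the two partners. 12.1 kcal/mol is the barrier, -45.8 kcal/mol the reaction energy. The saddle point has S1-O3 at 2.15 Å (bond order 0.44), H3-O2 at 1.68 Å (bond order 0.13), O3-H3 at 1.00 Å (bond order 0.73) and O3-O9 at 1.82 Å (bond order 0.51). 26%: so far, on the mean, the four forming and breaking bonds have come at the saddle point; over 74 steps of the class, computed alike, the median is 26%, and the middle eight tenths run from 22% to 32%: this step lies inside that span. These steps split at their median reaction energy, -41.7 kcal/mol: the more downhill half has its saddle points at a median of 24%, the other half at 28%: in this class the bonds have come less far at the saddle points of the more downhill steps; this step is of the more downhill half. Three classes computed alike, in the order of their median reaction energies, each with that median and with the median of how far the bonds have come at its saddle points: this step's class, 74 steps: -41.7 kcal/mol, 26%; a 1,3-dipolar cycloaddition of a nitrone to an imine, 39 steps: -12.6 kcal/mol, 44%; a 1,3-borotropic shift of an allylboron compound, 52 steps: +5.4 kcal/mol, 54%. On a next step of this step's class allow for 6 points to either side of the class's median: eight of ten or more of its steps lie within that; less far the more downhill that next step is. The def2-SVP basis is too small for the bonds of oxidised sulfur. On the same geometries the more reliable ωB97M-V/def2-TZVP gives this step a reaction energy of -55.9 kcal/mol. At ωB97M-V/def2-TZVP the median reaction energy for this step's class would be about -52 kcal/mol in place of -41.7 kcal/mol.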